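I start where the forecaster started. It could see the structures, the bonds that change, the level and the medium. It could see no number of the calculation. I take the same position and read the drawing. The step is `C[BH-:7](C)[O+:2]=[CH:9]CC1OCCO1>>C[B:7](C)[O:2][CH2:9]CC1OCCO1`. As drawn, from left to right, this step is a hydride shift from boron to carbon in the Lewis adduct of a borane and a carbonyl compound.

I go through the left side atom by atom. B7 carries two methyl groups and H7, and it bears a formal negative charge. O2 is bonded to B7, bears a formal positive charge and is double-bonded to C9. C9 carries one hydrogen of its own and a methylene. That methylene leads to a ring. The ring is five-membered and holds two oxygens. Now the right side. B7 is neutral and has three bonds, to its two methyl groups and to O2. O2 is neutral as well. The former H7 is bonded to C9. So H7-C9 forms and B7-H7 breaks. C9-O2 drops to a single bond. The ring and the methyl groups are drawn alike on both sides. That settles what the drawing can tell me.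

Next comes the forecaster's reasoning, and I keep it apart from what I know. It pictured H7 bridging B7 and C9 at the transition state. The forecaster argued that the adduct was already activated and that C9 was strongly electrophilic. H7 should then have no great distance to travel. The forecaster expected a real barrier all the same, though one kept down by that activation. At the transition state B7-H7 should be moderately stretched. H7-C9 should still be long there. The forecaster reasoned that a strongly exothermic step should have a transition state resembling the reactant. It concluded that the transition state would be early.

Now the computed structures, one question at a time. I need two marks to measure against. I take B7-H7 at 1.23 Å at the reactant end of the path as one mark and H7-C9 at 1.10 Å at the product end of the path as the other.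

Now I walk to the transition state. The boron side shows B7-H7 at 1.26 Å at the transition state. The forecast of 1.35 Å for B7-H7 is 0.09 Å longer than the calculated value and counts as a hit. The carbon side shows H7-C9 at 1.94 Å. The forecast of 1.45 Å for H7-C9 is 0.49 Å shorter than the calculated value.

Lengths are one measure, and I want a second one. By bond order is meant the Wiberg bond order in the IAO basis, by charge the IAO charge, at B3LYP-D3(BJ)/def2-SVP. Staying at the same point on the path, I read an H7-C9 bond order of 0.09 at the transition state and a B7-H7 bond order of 0.80. Around O2 the calculation has a C9-O2 bond order of 1.53 and a B7-O2 bond order of 0.40. I turn these into progress. H7-C9 stands at 10% of its change in bond order. B7-H7 stands at 15% of its change in bond order. On average the two forming and breaking bonds stand at 13% of their change in bond order. The blind forecast that the transition state would be early holds: the transition state is early.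

The charges are next, atom by atom, each from one end of the comparison to the other. For the boron I set a charge of 0.09 e on B7 at the reactant end of the path beside a charge of 0.17 e on B7 at the transition state. For the migrating atom I set a charge of -0.07 e on H7 at the reactant end of the path beside a charge of -0.02 e on H7 at the transition state. For the carbon I set a charge of 0.29 e on C9 at the reactant end of the path beside a charge of 0.31 e on C9 at the transition state.

What does the path look like as a whole? The path runs in two stages through a single transition state, with no minimum between them.

Two energies remain, and I need their terms settled. The level is ωB97M-V/def2-TZVP//B3LYP-D3(BJ)/def2-SVP in the gas phase and the energies are given in electronic energy, unless something else is named; a barrier is counted from the minimum at the reactant end of the path. I begin with the overall balance of the step, which is a reaction energy of -46.7 kcal/mol in electronic energy between the minima at the two ends of the path at ωB97M-V/def2-TZVP//B3LYP-D3(BJ)/def2-SVP in the gas phase.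

Now the climb itself. The barrier in electronic energy above the minimum at the reactant end of the path in the gas phase, always with the saddle point and the minima on both sides as optimised at B3LYP-D3(BJ)/def2-SVP, comes to 11.5 kcal/mol at B3LYP-D3(BJ)/def2-SVP, 10.8 kcal/mol at M06-2X/6-311+G(d,p), 10.8 kcal/mol at M06-2X/def2-TZVP, 9.8 kcal/mol at PBE0-D3(BJ)/def2-TZVP and 10.8 kcal/mol at ωB97M-V/def2-TZVP. The blind forecast of 12.0 kcal/mol for the barrier in electronic energy above the minimum at the reactant end of the path at ωB97M-V/def2-TZVP//B3LYP-D3(BJ)/def2-SVP in the gas phase lies 1.2 kcal/mol over the calculated value and counts as a hit.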